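The forecaster thought at once of a four-centre exchange when it saw `N[NH:6][NH:8][CH2:1][CH:4]=O` set beside `[NH:8]=[CH2:1]` and `N[NH:6][CH:4]=O`. The drawn structures give the bookkeeping. In the reactant N6 is bonded to N8, N8 to C1 and C1 to the formyl carbon C4. In the products C4 sits on N6, and C1 and N8 share a double bond in a molecule of their own. So N6-C4 forms, C1-C4 breaks, N6-N8 breaks, and C1-N8 rises to a double bond. The four reacting atoms make a ring of four at the transition state.

The forecaster reasoned that orbital overlap in so small a ring would be cramped and poorly aligned. It reasoned further that two sigma bonds would be given up for one sigma bond and one pi bond, and that this should make the step costly. Two things were expected to soften the cost. The forecaster judged the nitrogen-nitrogen bond to be intrinsically weak. It thought that the amino group on N6 would make this nitrogen a willing nucleophile toward the carbonyl carbon, and that the carbonyl pi system could take up the incoming lone pair. The forecaster held that the carbonyl oxygen would steady the charge building on C4. On the other side, the forecaster argued that the imine fragment would bring only limited stabilisation. From this balance it expected the barrier to stay high despite the softening.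

For the geometry, the forecaster reasoned that the lone pair on N6 should already engage C4 while the carbon-carbon bond was still holding, so that the new bond was expected to stand at an intermediate distance. The forecaster thought that the weakness of the nitrogen-nitrogen bond would let it stretch readily, and it guessed the same distance for this bond. With one bond partly made and another partly broken, the forecaster concluded that the transition state would be central.

Now the calculation. At the saddle point the ring shows lengths of 1.61 Å for N6-C4 and 1.78 Å for C1-C4 and 2.00 Å for N6-N8 at the transition state. How much bonding do these distances carry? Here the bond orders are of Wiberg's kind, in the IAO basis and the charges are IAO charges, at B3LYP-D3(BJ)/def2-SVP on the data set's geometries. The calculation gives a bond order of 0.75 for N6-C4 at the transition state, a bond order of 0.61 for C1-C4 and a bond order of 0.46 for N6-N8. The fourth side of the ring has a bond order of 1.29 for C1-N8. On how far each has come: N6-C4 has made 61% of its change in bond order, and C1-C4 has made 38% of its change in bond order. For the nitrogen-nitrogen bond, N6-N8 has made 55% of its change in bond order. Over the ring as a whole, on average the three forming and breaking bonds stand at 51% of their change in bond order. The carbon-carbon bond can be compared with each of its partners: at the transition state, N6-C4 is further along than C1-C4, and at the transition state, N6-N8 is further along than C1-C4. The calculated charges on the carbonyl carbon and its new partner are a charge of 0.26 e on C4 at the transition state and a charge of -0.18 e on N6.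

The energies need a convention: barriers are counted from the reactant as the data set optimised it on its own; unless something else is named they are given in electronic energy, in the gas phase, at B3LYP-D3/TZVP. The energies are the RGD1 data set's own, at B3LYP-D3/TZVP; the set assigned the saddle point to this reaction with a trained classifier and reports no path followed from it at a DFT level; bond orders and charges are ours, at B3LYP-D3(BJ)/def2-SVP on the data set's geometries. The calculation gives a 50.7 kcal/mol barrier in electronic energy at B3LYP-D3/TZVP in the gas phase (above the reactant as the data set optimised it on its own). For the step as a whole it gives a reaction energy of -19.3 kcal/mol in electronic energy at B3LYP-D3/TZVP in the gas phase (between the molecules of the two sides, each as the data set optimised it on its own). For the back reaction the calculation gives a reverse barrier of 70.0 kcal/mol in electronic energy at B3LYP-D3/TZVP in the gas phase (above the separate products, each as the data set optimised it on its own).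

The verdicts follow guess by guess. On the height of the barrier: the blind forecast of 42.0 kcal/mol for the barrier in electronic energy at B3LYP-D3/TZVP in the gas phase (above the reactant as the data set optimised it on its own) came out 8.7 kcal/mol too low. On the new bond to the carbonyl carbon: the blind forecast of 1.95 Å for N6-C4 at the transition state came out 0.34 Å too long. On the nitrogen-nitrogen bond: the forecast of 1.95 Å for N6-N8 came out 0.05 Å too short, which counts as a hit. On the place of the saddle point between the two sides: the blind forecast that the transition state would be central holds: the saddle point is central.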